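Begin with the groups that flank each axis, and take `c1cc(cc[c:2]1-[c:4]1cc2c(n(C)c(c(N(C)C)c2NC(C)=O)=O)[n:5][c:8]1-[c:3]1[cH:6]cc(Cl)c[c:1]1[Cl:7])Cl`, compound P, as your opening case. Around C3-C8 of compound P, C1 bears a chlorine, C6 bears a hydrogen, C4 bears an aryl ring and N5 is bare. The ring holding C8 has six members and is fused to a second six-membered ring, and the ring on C3 carries a further chlorine. An acetamide nitrogen and a dimethylamino group sit on the fused ring, well away from the axis.

Now look at `[o:11]1[c:9]([c:10](cn1)[O:12]c1ccc(/C=C/c2cc(ccc2)C(O)=O)cc1)-[c:14]1[c:16](Cl)ccc[cH:15]1`, compound Q. Next to the axis of compound Q, C10 bears an ether oxygen, O11 is bare, C16 bears a chlorine and C15 bears a hydrogen. Here C9 belongs to a five-membered ring that also holds a nitrogen, and an arm ending in a benzoic acid hangs from O12.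

Then you meet `[Cl:23][c:20]1cc(O)c[cH:18][c:19]1-[c:22]1[n:21](c(c([n:17]1)-c1ccc(cc1)O)-c1ccccc1)-c1ccc(O)cc1`, compound R. Around C19-C22 of compound R, C18 bears a hydrogen, C20 bears a chlorine, N17 is bare and N21 bears an aryl ring. C22 sits in a five-membered ring as well, and the aryl ring on C19 carries a hydroxyl group.

Each shows a biaryl-type turn through the plane. Whose numbers will you use? The source of energies and structures is a neural network potential, OrbMol v2. Who passes whom on the way through? Going through the plane brings C1 of compound P past N5 and C6 past C4. In the flat form of compound Q C10 lines up with C15, and O11 with C16. At the saddle point C20 of compound R faces N17 and C18 faces N21. The molecules differ in more than the groups next to the axis. Keep the rings in view as you go: compound P turns its aryl ring against a six-membered ring, and compounds Q and R turn theirs against five-membered rings.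

How far does each turn go? The twist about C3-C8 of compound P goes from about 65° in the form it leaves to 4° at the transition state and to about 65° in the form it reaches; the group joined through C4-C2 of compound P turns as well. The twist of one ring against the other of compound Q goes from about 60° in the form it leaves to 2° in the transition state and to about 50° in the form it reaches; O12-C10 of compound Q turns as well on the way. The twist about C19-C22 of compound R is about 65° in the form it leaves, 3° at the saddle point and about 80° in the form it reaches. A single saddle point was located per molecule, and others may exist. How tight does each passage get? Where C1 of compound P passes N5, Cl7···N5 closes to 2.84 Å at the saddle point. Where C10 of compound Q passes C15, the nearest approach is O12···H15 at 2.24 Å. At the saddle point, where C20 of compound R meets N17, Cl23···N17 is down to 2.88 Å. The potential aims to copy ωB97M-V in def2-TZVPD.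

How do the barriers rank? The scale is gas-phase electronic energy, from the starting form. You read off a saddle point 3.3 kcal/mol above the start for compound Q and an 8.4 kcal/mol barrier for compound R. Then you reach a 13.6 kcal/mol barrier for compound P. A single starting conformer stands behind each barrier. The end of compound P lies 1.3 kcal/mol above the start. The second minimum of compound Q sits 1.1 kcal/mol above the first. The end of compound R lies at 0.8 kcal/mol against the start, which counts as level. The barriers rise in the order compound Q, compound R, compound P.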